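Look at the two molecules as drawn. One of them, `[H]/[N:4]=[CH:8]/[CH:5]=[C:9]=C`, is a chain: the imine nitrogen N4 carries one hydrogen and is doubly bonded to C8, C8 is singly bonded to C5, and C5 is doubly bonded to C9, the middle carbon of an allene whose other end is a methylene group. The other, `N=[CH2:1]`, is an imine whose carbon C1 carries H1. What has to happen to reach `[H]/N=[CH:1]/[C:9](=C)/[CH:5]=[CH:8]\[NH2:4]`? C9-C1 forms, N4-H1 forms, and C1-H1 breaks. In the chain between the two ends, N4-C8 drops to a single bond, C5-C8 rises to a double bond, and C9-C5 drops to a single bond. The reacting atoms H1, C1, C9, C5, C8 and N4 form a ring of six atoms at the transition state.

What would you expect from the drawing alone? A forecaster who saw only the structures reasoned that C9 would attack the imine carbon C1 as a nucleophile attacks an electrophile, a mistaken premise, since C9 is the β carbon of a conjugated imine and so is itself electrophilic. From that premise it reasoned that the growing carbon-carbon bond would push electron density onto C1, and that H1 would only then leave toward N4. The forecaster concluded that C9-C1 would change before C1-H1, and that the path would run in two stages through one transition state. On the height of the climb, the forecaster argued that the bond from an imine carbon to hydrogen should cost something to break. It also thought that the linear allene would have to bend. The forecaster judged the product side to be strongly favoured in energy, and it expected the transition state to be central.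

Now walk the path yourself. Two conventions are needed for that. For the energies, the level is B3LYP-D3(BJ)/def2-SVP in the gas phase and the energies are given in electronic energy, unless something else is named; a barrier is counted from the complex of the two partners. For the bonds, bond orders are Wiberg bond orders in the IAO basis.

Where do the three bonds to C1, H1 and N4 stand close to the top? Watch the hydrogen between its two neighbours: 50% into the stretch of the path in which the bonds change, the electronic energy at B3LYP-D3(BJ)/def2-SVP in the gas phase stands at 32.1 kcal/mol above the complex of the two partners; C9-C1 is 2.03 Å long (bond order 0.38), N4-H1 is 1.49 Å long (0.28), C1-H1 is 1.23 Å long (0.59).

How high is the top itself? The saddle point gives a barrier of 32.3 kcal/mol in electronic energy above the complex of the two partners at B3LYP-D3(BJ)/def2-SVP in the gas phase. On the same geometries, the second method yields a barrier of 38.0 kcal/mol in electronic energy above the complex of the two partners at ωB97M-V/def2-TZVP//B3LYP-D3(BJ)/def2-SVP in the gas phase. As for the height, the blind forecast of 31.0 kcal/mol for the barrier in electronic energy above the complex of the two partners at B3LYP-D3(BJ)/def2-SVP in the gas phase lies 1.3 kcal/mol under the calculated value and counts as a hit.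

And where on the path is that top? The transition state lies at 52% of the stretch of the path in which the bonds change. Concerning its position, the blind forecast that the transition state would be central does not hold: judged by how far the bond changes have come, the transition state is early.

Next, go to the product end and look again at the same three bonds, with the hydrogen now at nitrogen: 97% into the stretch of the path in which the bonds change, the electronic energy at B3LYP-D3(BJ)/def2-SVP in the gas phase stands at 17.5 kcal/mol below the complex of the two partners; C9-C1 is 1.69 Å long (bond order 0.92), N4-H1 is 1.01 Å long (0.87), C1-H1 is 1.99 Å long (0.03).

Which bond moves when? C9-C1 reaches half of its change at 57% of the stretch of the path in which the bonds change, and C1-H1 reaches half of its change at 54% of that stretch. On the sequence: the blind forecast that C9-C1 would change before C1-H1 along the path stays open: the calculation does not settle it.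

That leaves the shape of the path. The forecast that the path would run in two stages does not hold: the path runs in one stage.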